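Bonds to make and break in `C[Si](C)(C)C[n:7]1[n:9][c:8](C)[o:3][c:4]1=O>>C[Si](C)(C)C[N-:7][N+:9]#[C:8]C.O=[C:4]=[O:3]`: none to make between new partners, two to break, C8-O3 and N7-C4. The reactant is a neutral five-membered ring of two nitrogens, two carbons and one oxygen. Labelled, the ring runs N7, N9, C8, O3, C4 and back to N7. C4 carries a carbonyl oxygen outside the ring and sits between N7 and O3. C8 carries a methyl group and is drawn double to N9. N7 carries a trimethylsilylmethyl group: a methylene joined to a silicon that bears three methyl groups. Worth noting for later: O3 and C4 are bonded to each other, so the two cuts take a piece of three atoms out of the molecule, namely C4, O3 and the carbonyl oxygen. That piece is carbon dioxide, and in it C4-O3 rises to a double bond. What stays behind is an open chain, the other product: C8-N9 is now a triple bond, N9 bears a positive formal charge and N7 a negative one. Of this reaction's class 34 reactions are computed by us and summarised on a card (the numbers of one class's reactions, counted together); each is, as drawn, a loss of carbon dioxide from a 1,3,4-oxadiazol-2(3H)-one to a nitrile imine; they all start from a 3-methyl-1,3,4-oxadiazol-2-one with a group at position 5, a 3-ethyl-1,3,4-oxadiazol-2-one with a carbon group at position 5, a 5-methyl or 5-phenyl-1,3,4-oxadiazol-2-one with a group on nitrogen 3, or a 5-methyl-3-phenyl-1,3,4-oxadiazol-2-one with a group in the meta position. At ωB97M-V/def2-TZVP//B3LYP-D3(BJ)/def2-SVP in the gas phase, all energies are electronic; a barrier counts from the minimum at the reactant end of the path. Half of the card's barriers lie under 58.8 kcal/mol, half over it; the middle eight tenths reach from 57.0 kcal/mol to 61.1 kcal/mol. With each member left out in turn, the median of the others misses its barrier by 1.6 kcal/mol on the mean and comes within two kcal/mol for 79% of them. The card's estimate for this reaction, made without it, comes to 58.8 kcal/mol. This reaction's own calculation finds a barrier of 60.7 kcal/mol. The range of eight in ten of the card's barriers has this one inside it. By 1.9 kcal/mol the estimate is too low: a miss about as large as the card's mean error, 1.6 kcal/mol. At the saddle point, C8-O3: between 2.30 Å and 2.52 Å in eight of ten of the card's reactions, 2.47 Å by the card's estimate, 2.48 Å in the calculation; N7-C4: between 1.65 Å and 1.76 Å in eight of ten of the card's reactions, 1.67 Å by the card's estimate, 1.66 Å in the calculation.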